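In `O=[C:5]=[CH:7]F.O=[N+]([O-])c1cccc([CH:6]=[O:1])c1>>O=[N+]([O-])c1cccc([C@@H:6]2[C@@H:7](F)[C:5](=O)[O:1]2)c1` two bonds have to be made, C7-C6 and C5-O1, and C7-C5 drops to a single bond and C6-O1 drops to a single bond. As drawn, from left to right, this step is a [2+2] cycloaddition of a ketene with a carbonyl compound to a beta-lactone. The molecule on the left, `O=[C:5]=[CH:7]F`, is fluoroketene, a chain of oxygen, C5 and C7 joined by two adjacent double bonds. C5 bears no hydrogen and has only those two double bonds. C7 is the end of the chain, and it carries one fluorine and one hydrogen. Its partner, `O=[N+]([O-])c1cccc([CH:6]=[O:1])c1`, is a nitrobenzaldehyde. Here C6 is the aldehyde carbon: it carries one hydrogen, is double-bonded to O1, and is attached to a six-membered aromatic ring. The nitro group stands on the same ring, with one ring carbon between its point of attachment and that of C6. As drawn, its nitrogen carries a formal positive charge and one of its oxygens a formal negative charge, and the product shows this group unchanged. The new bonds join the two molecules head to tail: the carbon of the ketene that bears fluorine goes to the aldehyde carbon, and the aldehyde oxygen goes to the central carbon of the ketene. The product, `O=[N+]([O-])c1cccc([C@@H:6]2[C@@H:7](F)[C:5](=O)[O:1]2)c1`, is new in its four-membered ring of O1, C5, C7 and C6. C5 now bears O1 in the ring and keeps its double-bonded oxygen outside it. C7 and C6 are stereocentres, drawn with defined configurations: C7 bears the fluorine and a hydrogen, and C6 bears the nitrophenyl ring and a hydrogen. Counted from the separated molecules: electronic energies, gas phase, geometries from B3LYP-D3(BJ)/def2-SVP throughout. -0.5 kcal/mol: by so much this step's barrier moves from M06-2X/def2-TZVP, 12.3 kcal/mol, to ωB97M-V/def2-TZVP, 11.8 kcal/mol. Eight of ten of the 357 steps of its class computed alike show a move between -1.3 kcal/mol and 0.0 kcal/mol, with a median of -0.9 kcal/mol: this step lies inside that span. The barrier at M06-2X/def2-TZVP with the class's median added came within 0.9 kcal/mol of the barrier at ωB97M-V/def2-TZVP in eight of ten or more of these steps: allow for as much on a next step of the class. Tried on this step: 11.4 kcal/mol expected, 11.8 kcal/mol found at ωB97M-V/def2-TZVP: off by 0.4 kcal/mol, inside the allowance.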